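Start with what the forecaster could see, and what it could not. It had the drawn structures, the list of bonds that change, the method and the medium. It had no number from the calculation. You are in the same position for a moment, so look at the reactant with me: `C[C@@H]1C(=O)[NH:7][C@@H:1]1[CH3:8]`. It is a four-membered ring holding a carbonyl group and the nitrogen N7. Next to N7 sits C1, and C1 carries the hydrogen H1 and the methyl carbon C8. On the product side you find `C[C@@H]1C(=O)[NH+:7]=[C-:1]1` and methane, `[CH4:8]`. What has to happen? C1-H1 breaks, C8-C1 breaks, and C8-H1 forms. Nothing new is attached to C1 in return, and the ring product is drawn with a positive N7 doubly bonded to a negative C1.

How did the forecaster get from there to its guesses? The forecaster reasoned that both groups leave one and the same carbon, so that H1 would have to cross from C1 to C8 in a tight three-centre arrangement while the methyl group departs. It thought that such an extrusion from a saturated carbon would be among the costliest single steps there are. The forecaster argued that the lone pair on N7 should ease the cost somewhat, and it reasoned that the carbonyl group would compete for that same pair. The forecaster judged the ring fragment to be a high-energy species, so the step was expected to run strongly against the energy. From this the forecaster concluded that the transition state should look like the products. It expected C1-H1 to be stretched a long way there, and it expected C8-H1 to be fairly short already.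

Now to the calculation, and geometry comes before energy. Where does H1 begin? The optimised reactant has C1-H1 at 1.10 Å at the reactant end of the path. At the saddle point the same bond appears as C1-H1 at 1.18 Å at the transition state. On this length, the forecast of 1.45 Å for C1-H1 was 0.27 Å too long. And the bond that H1 is heading for? The saddle point shows C8-H1 at 1.49 Å. The forecast of 1.35 Å for C8-H1 was 0.14 Å too short, which counts as a hit. The methyl carbon is the remaining partner: in the calculation you find C8-C1 at 1.52 Å at the reactant end of the path, against C8-C1 at 2.32 Å at the transition state. Which motion carries the system over the top? The saddle point has a single imaginary frequency of 1079i cm-1, and of the stretching of the three forming and breaking bonds in the imaginary mode, C8-H1 makes up 83%.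

How high is that top? You need a convention for the answer: energies are given in electronic energy at B3LYP-D3(BJ)/def2-SVP in the gas phase, unless something else is named, and a barrier is counted from the minimum at the reactant end of the path. With two other functionals alongside, on the geometries optimised at B3LYP-D3(BJ)/def2-SVP, the saddle point's and those of the minima on both sides, the barrier in electronic energy above the minimum at the reactant end of the path in the gas phase comes to 87.4 kcal/mol at B3LYP-D3(BJ)/def2-SVP, 92.6 kcal/mol at M06-2X/def2-TZVP and 92.3 kcal/mol at ωB97M-V/def2-TZVP. Counted in the first of these, the climb is a barrier of 87.4 kcal/mol in electronic energy above the minimum at the reactant end of the path at B3LYP-D3(BJ)/def2-SVP in the gas phase. As to that height, the blind forecast of 80.0 kcal/mol for the barrier in electronic energy above the minimum at the reactant end of the path at B3LYP-D3(BJ)/def2-SVP in the gas phase was 7.4 kcal/mol too low. The far end of the path lies at a reaction energy of 62.8 kcal/mol in electronic energy between the minima at the two ends of the path at B3LYP-D3(BJ)/def2-SVP in the gas phase.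

One question is left: how far have the bonds come when the system stands at the saddle point? A word on terms for this: by bond order is meant the Wiberg bond order in the IAO basis, by charge the IAO charge. For the bond to the methyl group, C8-C1 stands at 42% of its change in bond order at the transition state. For the two bonds of H1, C1-H1 stands at 27% of its change in bond order, and C8-H1 stands at 26% of its change in bond order. Across the set, the three forming and breaking bonds have made 32% of their change in bond order on average. So where on the path does the saddle point sit? Here the blind forecast that the transition state would be late does not hold: this is an early transition state.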